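How much does the barrier of this one step depend on the level of theory?

Let us begin with the drawing, because every number belongs to these structures: `CCOC(=O)[C:1]#[N+:4][O-:2].FC(F)(F)[C:5]#[CH:9]>>CCOC(=O)[c:1]1[n:4][o:2][cH:9][c:5]1C(F)(F)F`. On the left, C1 carries the ester group and is joined by a triple bond to N4. N4 bears a formal plus charge and is bonded to O2, which bears a formal minus charge. In the other molecule, C5 carries the trifluoromethyl group, and its triple-bond partner C9 is the end carbon with one hydrogen. On the right, C1-C5 and O2-C9 are new bonds. The drawn product has a ring of five atoms: C1, N4, O2, C9 and C5. The ester group stays on C1, the trifluoromethyl group stays on C5, and the hydrogen stays on C9, next to O2.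

The step drawn here, read from left to right, is a 1,3-dipolar cycloaddition of a nitrile oxide to an alkyne.

The saddle point and the minima on both sides were optimised at B3LYP-D3(BJ)/def2-SVP. Every other level here is a single point on those geometries. At the saddle point, the reacting atoms form a ring of five atoms. So there are three things to ask. How high is the barrier at the geometry's own level? What does each of the other levels give for the same structures? And how far does each of them lie from the geometry's own level?

For the energies, unless the sentence names something else, read every energy as electronic energy at B3LYP-D3(BJ)/def2-SVP in the gas phase and every barrier as measured from the separated molecules. The count starts with a 7.0 kcal/mol barrier in electronic energy above the separated molecules at B3LYP-D3(BJ)/def2-SVP in the gas phase. Take one functional and one basis set at a time. The calculation gives a 13.4 kcal/mol barrier in electronic energy above the separated molecules at B3LYP/def2-SVP//B3LYP-D3(BJ)/def2-SVP in the gas phase. With a change of basis set, we find a 5.2 kcal/mol barrier in electronic energy above the separated molecules at B3LYP-D3(BJ)/6-31G(d)//B3LYP-D3(BJ)/def2-SVP in the gas phase. A further basis set brings an 11.3 kcal/mol barrier in electronic energy above the separated molecules at B3LYP-D3(BJ)/def2-TZVP//B3LYP-D3(BJ)/def2-SVP in the gas phase. The remaining level has a 14.7 kcal/mol barrier in electronic energy above the separated molecules at M06-2X/def2-TZVP//B3LYP-D3(BJ)/def2-SVP in the gas phase.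

Now the product side, in the same sequence of levels. What is the energy of the whole step? The starting entry is a -86.6 kcal/mol reaction energy in electronic energy between the separate, relaxed molecules of the two sides at B3LYP-D3(BJ)/def2-SVP in the gas phase. Beside it stands a -80.3 kcal/mol reaction energy in electronic energy between the separate, relaxed molecules of the two sides at B3LYP/def2-SVP//B3LYP-D3(BJ)/def2-SVP in the gas phase. The two basis sets bring a -90.1 kcal/mol reaction energy in electronic energy between the separate, relaxed molecules of the two sides at B3LYP-D3(BJ)/6-31G(d)//B3LYP-D3(BJ)/def2-SVP in the gas phase and a -79.3 kcal/mol reaction energy in electronic energy between the separate, relaxed molecules of the two sides at B3LYP-D3(BJ)/def2-TZVP//B3LYP-D3(BJ)/def2-SVP in the gas phase. For the remaining level, we have a -86.4 kcal/mol reaction energy in electronic energy between the separate, relaxed molecules of the two sides at M06-2X/def2-TZVP//B3LYP-D3(BJ)/def2-SVP in the gas phase.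

That leaves your question itself: the distance of each barrier from the geometry's own level. Start with the dispersion term: at B3LYP-D3(BJ)/def2-SVP, in electronic energy, the D3(BJ) dispersion term lowers the barrier, counted from the separated molecules, by 6.4 kcal/mol. Then come the basis sets, and set against B3LYP-D3(BJ)/def2-SVP, B3LYP-D3(BJ)/6-31G(d)//B3LYP-D3(BJ)/def2-SVP lowers the barrier, counted from the separated molecules, by 1.8 kcal/mol; both barriers are in electronic energy in the gas phase. For the next one, set against B3LYP-D3(BJ)/def2-SVP, B3LYP-D3(BJ)/def2-TZVP//B3LYP-D3(BJ)/def2-SVP raises the barrier, counted from the separated molecules, by 4.3 kcal/mol; both barriers are in electronic energy in the gas phase. One level remains, and set against B3LYP-D3(BJ)/def2-SVP, M06-2X/def2-TZVP//B3LYP-D3(BJ)/def2-SVP raises the barrier, counted from the separated molecules, by 7.7 kcal/mol; both barriers are in electronic energy in the gas phase.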